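Notes to self on the fragmentation of `C=C(C)C(N)C(C)N`. On seeing the structures, the forecaster thought of a retro-ene fragmentation of a homoallylic amine, with six electrons moving round a cyclic array and with no charged intermediate expected.

What the drawing itself says, with labels from `C[C:6](=[CH2:4])[CH:8](N)[CH:5](C)[NH2:3]`: H3 sits on N3, N3 is bonded to C5, C5 to C8, C8 to C6, and C6 carries the methylene end C4. H3 has to travel to C4, so C4-H3 forms while H3-N3 breaks. C8-C5 breaks, and that cuts the molecule into `[H]/[N:3]=[CH:5]\C` and `C[C:6]([CH3:4])=[CH:8]N`. C5-N3 rises to a double bond, C6-C8 rises to a double bond, and C4-C6 drops to a single bond. The reacting atoms H3, N3, C5, C8, C6 and C4 make a ring of six atoms at the transition state.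

For the barrier, the forecaster reasoned that the amino group on C8 would help, since its lone pair could feed into the developing double bond of the enamine product. It reasoned that this should reduce the cost of cutting the carbon-carbon bond. The forecaster argued that the methyl groups on C5 and C6 would give more substituted products. Against this, the forecaster judged a hydrogen on nitrogen to be a reluctant thing to hand over compared with one on oxygen. The forecaster thought the imine would be less stabilised than a carbonyl product, so it expected only a weak pull from the product side. The barrier was therefore expected to be high.

For the geometry, the forecaster pictured the hydrogen transfer as running in front of the carbon-carbon cleavage. The forming bond from carbon to hydrogen was expected to be still stretched beyond a normal bond, with the bond from nitrogen to hydrogen already lengthened. The breaking carbon-carbon bond was expected to be only partly open. The forecaster concluded that making and breaking would each stand near the middle, so the transition state should be central.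

Now the calculation, geometry to begin with. The hydrogen starts with an H3-N3 distance of 1.02 Å at the reactant end of the path. At the saddle point the optimised structure has an H3-N3 distance of 1.23 Å at the transition state and a C4-H3 distance of 1.50 Å. On that forming bond: the forecast of 1.45 Å for C4-H3 came out 0.05 Å too short, which counts as a hit. For reference, the finished bond shows a C4-H3 distance of 1.10 Å at the product end of the path.

The carbon-carbon bond comes next. It begins with a C8-C5 distance of 1.57 Å at the reactant end of the path, and the saddle point shows a C8-C5 distance of 2.41 Å at the transition state. The forecast of 2.10 Å for C8-C5 came out 0.31 Å too short.

The vibration along the reaction coordinate is a single imaginary frequency of 1100i cm-1. Looking at what moves in it, of the stretching of the three forming and breaking bonds in the imaginary mode, C4-H3 makes up 54%, and of the stretching of the three forming and breaking bonds in the imaginary mode, C8-C5 makes up 1%.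

Then the energy. Convention for these notes: unless something else is named, an energy here is an electronic energy at ωB97M-V/def2-TZVP on geometries from B3LYP-D3(BJ)/def2-SVP in the gas phase, and a barrier is counted from the minimum at the reactant end of the path. The climb comes out as a barrier of 48.5 kcal/mol in electronic energy above the minimum at the reactant end of the path at ωB97M-V/def2-TZVP//B3LYP-D3(BJ)/def2-SVP in the gas phase. Set against that number, the blind forecast of 42.0 kcal/mol for the barrier in electronic energy above the minimum at the reactant end of the path at ωB97M-V/def2-TZVP//B3LYP-D3(BJ)/def2-SVP in the gas phase came out 6.5 kcal/mol too low. The products end gives a reaction energy in electronic energy between the minima at the two ends of the path at ωB97M-V/def2-TZVP//B3LYP-D3(BJ)/def2-SVP in the gas phase that comes to 10.4 kcal/mol.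

How far has each bond come at the saddle point? A word on definitions: the bond orders are of Wiberg's kind, in the IAO basis and the charges are IAO charges, at B3LYP-D3(BJ)/def2-SVP. For the hydrogen, C4-H3 stands at 37% of its change in bond order at the transition state, and H3-N3 stands at 41% of its change in bond order. For the skeleton, C8-C5 stands at 72% of its change in bond order. Side by side, C8-C5 is further along than C4-H3 at the transition state, and the bond order of H3-N3 at the transition state, 0.54, is larger than that of C8-C5, 0.26. The forecast that the hydrogen transfer would run in front of the carbon-carbon cleavage does not hold. The analysis of the bond changes also yields a synchronicity of 0.78 at the transition state. As an overall figure, on average the three forming and breaking bonds stand at 50% of their change in bond order at the transition state. Regarding the place of the saddle point on the path, the blind forecast that the transition state would be central holds: the saddle point is central.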